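`c1ccc([N-:9][N+:7]#[CH:5])cc1.N#CC[N:2]=[CH2:3]`

The phenyl group sits on N9, the nitrogen that carries the formal negative charge in `c1ccc([N-:9][N+:7]#[CH:5])cc1`. Next to it stands N7, with the formal positive charge, and N7 is joined by a triple bond to C5, a carbon that bears one hydrogen. The other partner, `N#CC[N:2]=[CH2:3]`, has a double bond between N2 and C3: C3 is a methylene end with two hydrogens, and N2 bears a methylene group that carries the cyano group. The reaction as drawn is `c1ccc([N-:9][N+:7]#[CH:5])cc1.N#CC[N:2]=[CH2:3]>>N#CC[N:2]1[CH:5]=[N:7][N:9](c2ccccc2)[CH2:3]1`. The step drawn here, read from left to right, is a 1,3-dipolar cycloaddition of a nitrile imine to an imine.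

Two bonds form in the drawing, C5-N2 and N9-C3. Each links an atom of one partner to an atom of the other: C5 and N9, the two ends of the three-atom chain C5, N7, N9, meet N2 and C3, the two ends of the imine double bond. A ring of five atoms closes in `N#CC[N:2]1[CH:5]=[N:7][N:9](c2ccccc2)[CH2:3]1`. In that ring C5 keeps its hydrogen, N9 keeps the phenyl group, N2 keeps the side chain with the cyano group, and C3 stays a methylene. N2-C3 drops to a single bond. The triple bond C5-N7 of the phenyl-bearing partner is drawn as a double bond in the ring. N7-N9 is drawn as a single bond on both sides of the arrow, and the ring carries no formal charges.

The level is B3LYP-D3(BJ)/def2-SVP in the gas phase and the energies are given in electronic energy, unless something else is named; a barrier is counted from the complex of the two partners. Bond orders are Wiberg bond orders in the IAO basis. The pairs to watch along the path are C5 with N2 and N9 with C3: at 1% of the stretch of the path in which the bonds change the electronic energy at B3LYP-D3(BJ)/def2-SVP in the gas phase is 4.5 kcal/mol above the complex of the two partners, with C5-N2 at 2.69 Å (bond order 0.05), N9-C3 at 2.62 Å (0.06).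

Do C5-N2 and N9-C3 change at one pace, or one after the other? Along the path N9-C3 lags behind C5-N2. C5-N2 is half changed at 41% of the stretch of the path in which the bonds change, and N9-C3 is half changed at 61% of that stretch. The path runs in two stages through a single transition state, with no minimum between them.

Where does the transition state lie? The transition state lies at 28% of the stretch of the path in which the bonds change. How high does it stand? The calculation gives a barrier of 9.0 kcal/mol in electronic energy above the complex of the two partners at B3LYP-D3(BJ)/def2-SVP in the gas phase. Beside it stands a barrier of 11.5 kcal/mol in electronic energy above the complex of the two partners at ωB97M-V/def2-TZVP//B3LYP-D3(BJ)/def2-SVP in the gas phase. What share of their change have the forming bonds made at this saddle point? The two forming bonds have made 22% of their change in bond order at the transition state, on average: by that measure (under 40% early, over 60% late) it is early; where it lies on the way, in per cent of the stretch, is another measure. The bonds to read here are C5-N2 and N9-C3: at 28% of the stretch of the path in which the bonds change the electronic energy at B3LYP-D3(BJ)/def2-SVP in the gas phase is 9.0 kcal/mol above the complex of the two partners, with C5-N2 at 2.15 Å (bond order 0.27), N9-C3 at 2.42 Å (0.19).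

The point at 28% of that stretch is not the path's end: its energy stands 61.6 kcal/mol above the minimum at the product end of the path. The step has a -52.6 kcal/mol reaction energy in electronic energy between the minima at the two ends of the path at B3LYP-D3(BJ)/def2-SVP in the gas phase.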